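Student: How high is the barrier when `C[O:7][C:3](O)(O)[CH2:1][C:9]#N` falls apart into `C=C(O)O` and `COC#N`, and what does the transition state look like?

Tutor: Let me start with a forecaster who saw only the drawn structures and no number. The forecaster thought of a small ring on seeing them, and it reasoned that an exchange of bonds around so small a ring should cost a great deal. The forecaster argued that the substituents would soften this cost. It reasoned that the two hydroxyl groups on C3 would steady the positive charge expected there as the methoxy oxygen departs. It thought that the carbon of the cyano group would readily take up a lone pair of O7, and that C1 would take on carbanion character. The forecaster pictured a polar arrangement close to an ion pair, and it expected the barrier to be lowered by that polarity. For the geometry, the forecaster expected both breaking bonds to be stretched at the saddle point. It guessed that C3-O7 would be the shorter of the two, since it thought the hydroxyl groups would let that bond give way with less stretching. As for the place of the transition state between the two ends, the forecaster judged that it would be central.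

Now let us walk through the same step with the labels in place: `C[O:7][C:3](O)(O)[CH2:1][C:9]#N>>O[C:3](O)=[CH2:1].C[O:7][C:9]#N`. Reading the drawing, O7 sits on C3 at the start and on C9 at the end. That means C3-O7 breaks, O7-C9 forms and C1-C9 breaks, while C3-C1 rises to a double bond. The reacting atoms C3, O7, C9 and C1 close a ring of four atoms at the transition state.

Take the geometry to begin with, starting at the bond to the cyano group. The optimised structures have C1-C9 measuring 1.46 Å at the reactant end of the path and C1-C9 measuring 1.56 Å at the transition state. On this distance, the forecast of 2.05 Å for C1-C9 was 0.49 Å too long. Next comes the bond between the methoxy oxygen and its old carbon, where the calculation finds C3-O7 measuring 1.40 Å at the reactant end of the path and C3-O7 measuring 2.13 Å at the transition state. The forecast of 1.90 Å for C3-O7 was 0.23 Å too short. The new bond completes the ring, with O7-C9 measuring 1.62 Å and O7-C9 measuring 1.29 Å at the product end of the path.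

Lengths alone say nothing on how far each bond has changed, and for that we turn to bond orders. A word on definitions: charges are IAO charges and bond orders are Wiberg bond orders in the IAO basis, at B3LYP-D3(BJ)/def2-SVP. Counted that way, C3-O7 stands at 76% of its change in bond order at the transition state, and O7-C9 stands at 51% of its change in bond order. For the third bond, C1-C9 stands at 18% of its change in bond order. Averaging over them, the three forming and breaking bonds have made 48% of their change in bond order on average. Where the saddle point lies between the two ends is then the question, and the blind forecast that the transition state would be central holds: the saddle point is central.

That leaves your question about the height. The convention for the energies comes before any of them: the level is ωB97M-V/def2-TZVP//B3LYP-D3(BJ)/def2-SVP in the gas phase and the energies are given in electronic energy, unless something else is named; a barrier is counted from the minimum at the reactant end of the path. Between the two ends the computed path shows a 35.2 kcal/mol reaction energy in electronic energy between the minima at the two ends of the path at ωB97M-V/def2-TZVP//B3LYP-D3(BJ)/def2-SVP in the gas phase. For the climb itself the calculation arrives at a barrier in electronic energy above the minimum at the reactant end of the path at ωB97M-V/def2-TZVP//B3LYP-D3(BJ)/def2-SVP in the gas phase that comes to 71.7 kcal/mol. Set against that number, the blind forecast of 48.0 kcal/mol for the barrier in electronic energy above the minimum at the reactant end of the path at ωB97M-V/def2-TZVP//B3LYP-D3(BJ)/def2-SVP in the gas phase was 23.7 kcal/mol too low.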